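The bonds to be made and broken are read from the labelled reaction: `CC(=O)OC[C:1](=[C:2]=[O:4])[C:5](C)=[O:7].[CH:6]#[CH:10]>>CC(=O)OC[c:1]1[c:2](=[O:4])[cH:10][cH:6][o:7][c:5]1C`. As drawn, from left to right, this step is a [4+2] cycloaddition of an alpha-oxoketene with an alkyne to a 4H-pyran-4-one.

Two bonds form, O7-C6 and C2-C10. The remaining changes among the labelled atoms are changes of bond order, and no bond breaks. In the alpha-oxoketene, C2 is the central carbon of the ketene unit, doubly bonded to C1 on one side and to O4 on the other. C1 is the substituted end of that unit: besides C2, it bears an acetoxymethyl group and the ketone carbon C5. C5 carries a methyl group and the carbonyl oxygen O7. The atoms O7, C5, C1 and C2 thus lie in a row joined by a double, a single and a double bond, and the two ends of this row, O7 and C2, are the atoms that take up the alkyne. The alkyne consists of two carbons, C6 and C10, joined by a triple bond, with one hydrogen on each and no other group. C6 is the carbon that bonds to O7, and C10 is the carbon that bonds to C2. Along the row, O7-C5 drops to a single bond, C5-C1 rises to a double bond, and C1-C2 drops to a single bond. The triple bond C6-C10 becomes a double bond. C2-O4 is drawn as a double bond on both sides of the arrow. The product holds a new six-membered ring of C1, C2, C10, C6, O7 and C5, with O7 as its ring oxygen and C2 as its carbonyl carbon; the acetoxymethyl group stands on C1, the methyl group on C5, and a hydrogen on each of C6 and C10.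

In this class two molecules meet at the saddle point; level, geometries and harmonic frequencies: B3LYP-D3(BJ)/def2-SVP, gas phase; both barriers count from the separated molecules. The energy that vibrations keep at absolute zero, the zero-point energy, differs between starting point and saddle point: that difference is added. 16.9 kcal/mol in electronic energy, 18.0 kcal/mol with zero-point energy: a correction of +1.1 kcal/mol. Four in five of 239 counted reactions of the class show a correction from +0.7 kcal/mol to +1.3 kcal/mol, median +1.0 kcal/mol. What to try on a further reaction of the class: add 1.0 kcal/mol, allow a margin of 0.3 kcal/mol; at least four cases in five stayed inside that. Here: 17.9 kcal/mol by the sum, 18.0 kcal/mol by the calculation: 0.1 kcal/mol apart, inside the margin.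

How often such an estimate holds was counted on some computed cases of the class; for further cases it may hold less often.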